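Let us begin with the bonds that change, read off the drawing.

`C=C(C)[N:3]([C:5](=C)[OH:4])[NH2:1]>>[H]/[N:1]=[N+:3](\C(=C)C)[C-:5]=C.[OH2:4]`

We have a hydrazine whose substituted nitrogen carries an isopropenyl group and a vinyl carbon bearing a hydroxyl group; the other nitrogen is an amino group. Water leaves. O4-H1 forms, while C5-O4 and N1-H1 break, and the reacting atoms make a ring of five at the transition state. For the water and its partner, at the product end of the path the product molecules lie side by side in one complex.

Bond by bond, the Wiberg order (IAO basis, at B3LYP-D3(BJ)/def2-SVP) at the reactant end of the path, then at the transition state, then at the product end: O4-H1 0.00, 0.54, 0.79; C5-O4 1.04, 0.32, 0.02; N1-H1 0.92, 0.36, 0.11; N3-C5 1.08, 1.46, 1.43; N3-N1 1.01, 1.07, 1.31.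

Over the bonds that form or break (O4-H1, C5-O4 and N1-H1), and not over those that only change their order, the synchronicity at the transition state comes to 0.99; at 1 all of them would have gone through the same share of their change in bond order.

N1-H1 makes up 58% of the stretching of the three forming and breaking bonds in the transition state's imaginary mode (835i cm-1): the largest share.

Atom by atom, the IAO charge, at B3LYP-D3(BJ)/def2-SVP, in e at the reactant end of the path, the transition state, the product end: C5 0.29, 0.18, -0.01; O4 -0.48, -0.62, -0.71; H1 0.23, 0.29, 0.32; N1 -0.44, -0.56, -0.48; N3 -0.09, 0.08, 0.16.

O4 is the hydroxyl oxygen, bonded in the reactant to the vinyl carbon C5 and in the product to two hydrogens; in the calculation, on the way to the transition state O4 has become more negative by 0.14 e: the largest such shift among the named atoms. N3 is the central nitrogen, which holds the isopropenyl group, the vinyl carbon and the amino nitrogen, and which the product drawing shows with a formal positive charge next to a formally negative carbon; the computed charges show that on the way to the transition state N3 has become more positive by 0.17 e: the largest such shift among the named atoms.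

Added up over the changing bonds that end at one atom, the Wiberg orders at the reactant end of the path, at the transition state and at the product end come to: O4 (O4-H1 and C5-O4): 1.04, 0.86, 0.81, at the transition state neither lowest nor highest by as much as 0.10; N3 (N3-C5 and N3-N1): 2.09, 2.53, 2.74, at the transition state neither lowest nor highest by as much as 0.10.

For this loss of water from the hydroxyl group and the amino group we are left with the climb, and the calculation gives a barrier in electronic energy above the minimum at the reactant end of the path at ωB97M-V/def2-TZVP//B3LYP-D3(BJ)/def2-SVP in the gas phase that comes to 68.5 kcal/mol.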